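The bonds to be made and broken are read off `[F:1][C:3][F:4].CC(C)(c1ccco1)[C:5]#[CH:7]>>CC(C)(c1ccco1)[C:5]1=[CH:7][C@@:3]1([F:1])[F:4]`: C3-C7 and C3-C5 are made, and none is broken.

As drawn, from left to right, this step is an addition of a singlet carbene to an alkyne (a cyclopropene forms).

What are the two molecules? `[F:1][C:3][F:4]` is a single carbon, C3, that holds F1 and F4 and no third atom. `[CH:7]#[C:5]C(C)(C)c1ccco1` is a terminal alkyne, with C7 at its end and C5 as its inner carbon. Beyond C5 stands a carbon that bears two methyl groups and a furan ring, joined through the ring carbon next to the oxygen.

What becomes of the alkyne carbons? One new bond runs from C3 to each of them, and C7-C5 drops from a triple to a double bond. C3, C5 and C7 close a three-membered ring in `CC(C)(C1=CC1(F)F)c1ccco1`.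

What sits at each reacting atom in that ring? C3 has two bonds in the carbene and four in the product, two of them to fluorine. C5 carries the carbon with the methyl groups and the furan ring, and C7 carries one hydrogen.

As its zero a barrier has the separated molecules; the level is B3LYP-D3(BJ)/def2-SVP throughout, and the kind of energy is electronic; a solvent model enters by single points alone, on the geometries optimised in the gas phase. In the gas phase this step's barrier is 5.4 kcal/mol; in a conductor-like polarizable continuum model of acetonitrile it is 6.3 kcal/mol, a shift of +0.9 kcal/mol with the change of medium. Looking at all 101 counted steps of this class, this change of medium moves the barrier by +1.3 kcal/mol in the median; +0.9 kcal/mol to +1.7 kcal/mol covers eight of ten steps; this step, itself counted, lies at the lower edge of that span. Turning to a further step of this class, add 1.3 kcal/mol to the value in the gas phase, and the result estimates that step's barrier in the conductor-like model of acetonitrile, in most cases within 0.4 kcal/mol (so far does the span reach from its median); such a margin leaves the continuum model's own error aside. On the present step 5.4 kcal/mol plus 1.3 kcal/mol comes out at 6.7 kcal/mol; in the conductor-like model of acetonitrile the calculation finds 6.3 kcal/mol, so that 0.4 kcal/mol lies between the two, inside the margin; the barrier in the gas phase, left as it is, lies 0.9 kcal/mol from the value computed in the conductor-like model of acetonitrile.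

How often such an estimate holds was counted on some computed cases of the class; for further cases it may hold less often.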